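`O=[N+]([O-])c1cccc([C@H:5]2[CH:3]=[CH:4][CH2:6][S@:9](=O)[O:2]2)c1>>O=[N+]([O-])c1cccc(/[CH:5]=[CH:3]/[CH:4]=[CH2:6])c1.O=[S:9]=[O:2]`

`CC(C)C[C@H:5]1[CH:3]=[CH:4][CH2:6][S@:9](=O)[O:2]1>>CC(C)C/[CH:5]=[CH:3]/[CH:4]=[CH2:6].O=[S:9]=[O:2]`

The pair shown is made of two reactions of a single class: from left to right as drawn, a retro-hetero-Diels-Alder loss of sulfur dioxide from a sultine to a diene each time.

The 3-nitrophenyl member and the isobutyl member share one core: each has on its left-hand side a six-membered ring of C5, C3, C4, C6, S9 and O2, with a double bond between C3 and C4 and one further oxygen on S9, outside the ring. Each has two molecules on its right-hand side: an open-chain diene with its four carbons in the row C5, C3, C4, C6, and sulfur dioxide, which holds S9, O2 and that further oxygen. Two bonds break in both reactions: C6-S9 and C5-O2. The ring is gone on the right-hand side, and no new bond joins atoms that were unconnected on the left. C3-C5 rises to a double bond, C4-C6 rises to a double bond, and O2-S9 rises to a double bond. C3-C4 drops to a single bond.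

The one group that is changed stands on C5, an atom whose bonds change. On the left-hand side, C5 is the ring carbon that holds O2. On the right-hand side, it is the end of the diene opposite the methylene end at C6. In the 3-nitrophenyl member, a carbon of the benzene ring is bonded to C5, and the nitro group stands further off, at the meta position of that ring. In the isobutyl member, a methylene carbon is bonded to C5, and the branch point with its two methyl groups stands one carbon further off.

Gas phase and electronic energy are common to the four reaction energies; the four numbers rest on the structures optimised at B3LYP-D3(BJ)/def2-SVP; lower means further towards the negative; at 1.0 kcal/mol or less apart, two reaction energies are too close to call; both reaction energies are defined alike: the difference between the separate, relaxed molecules of the two sides, with the left-hand side subtracted.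

At B3LYP-D3(BJ)/def2-SVP the reaction energy of the 3-nitrophenyl member is 9.3 kcal/mol and that of the isobutyl member 12.0 kcal/mol; the 3-nitrophenyl member's reaction energy is the lower of the two, by 2.7 kcal/mol.

The 3-nitrophenyl member's reaction energy at ωB97M-V/def2-TZVP amounts to 6.1 kcal/mol, the isobutyl member's to 6.5 kcal/mol: a difference of 0.4 kcal/mol, too close to call.

Subtracting the 3-nitrophenyl member's reaction energy from the isobutyl member's gives the energy of a formal exchange: the isobutyl member's reaction forwards, the 3-nitrophenyl member's backwards.

The 3-nitrophenyl member's reaction energy shifts by -3.2 kcal/mol between B3LYP-D3(BJ)/def2-SVP and ωB97M-V/def2-TZVP; the isobutyl member's shifts by -5.5 kcal/mol; the difference was +2.7 kcal/mol and becomes +0.4 kcal/mol: a change of 2.3 kcal/mol.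

The count for this class covers 240 pairs built from 221 reactions: signs aside, the median is 5.6 kcal/mol for a reaction energy's shift and 0.4 kcal/mol for a difference's change, and 1.4 kcal/mol bounds the change in eight pairs out of ten; ranking is possible at B3LYP-D3(BJ)/def2-SVP for 132 pairs: at ωB97M-V/def2-TZVP the ranking comes out the same in 105, opposite in none, too close to call in 27; that count includes this pair.

In the case of one more pair from this class, take the difference at ωB97M-V/def2-TZVP to be its value at B3LYP-D3(BJ)/def2-SVP: within 1.4 kcal/mol of that value eight times out of ten; of the 132 ranked pairs the ranking survives in 105; one reaction energy alone shifts by 5.6 kcal/mol in the median, at least double the 0.4 kcal/mol of a difference; the 1.4 kcal/mol reflects how the differences scatter, not how accurate either level is.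

This pair's own difference changes by 2.3 kcal/mol between the two settings, outside the rule's 1.4 kcal/mol; and a ranking is possible at B3LYP-D3(BJ)/def2-SVP (the 3-nitrophenyl member lower) but not at ωB97M-V/def2-TZVP.

How often such an estimate holds was counted on some computed cases of the class; for further cases it may hold less often.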